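`COC(=O)C[C:2](=[O:3])[SiH3:9]`

Look at Si9-O3 and Si9-C2 in `COC(=O)C[C:2](=[O:3])[SiH3:9]>>COC(=O)C[C:2][O:3][SiH3:9]`: which bond has to be made, and which broken? As drawn, from left to right, this step is a 1,2-shift of silicon from carbon to oxygen in an acylsilane. What do you have on the left? A methyl ester, with one methylene carbon between its carbonyl carbon and C2. C2 is a carbonyl carbon too: it holds O3 by a double bond, and it carries Si9, a silicon with three hydrogens on it. Now the answer: Si9-O3 forms and Si9-C2 breaks, and Si9 passes from C2 to O3. C2-O3 drops to a single bond, and O3 stands between C2 and Si9. And what do you find at C2 on the right? You count two bonds, one to O3 and one to the methylene carbon, and no formal charge. One level serves throughout, B3LYP-D3(BJ)/def2-SVP, and the energies are electronic; the structures are the gas-phase ones throughout, and a solvent model is laid on them in single-point calculations; the zero of every barrier is the reactant at its lowest located minimum. This step's barrier is 39.4 kcal/mol in the gas phase and 40.2 kcal/mol in a conductor-like polarizable continuum model of acetonitrile: the change of medium shifts the barrier by +0.8 kcal/mol. In the class as counted, 105 steps, this change of medium moves the barrier by +1.0 kcal/mol in the median; +0.2 kcal/mol to +1.7 kcal/mol covers eight of ten steps; this step is one of the counted; it lies within that span. For a further step that belongs to this class, add 1.0 kcal/mol to its barrier in the gas phase to estimate the one in the conductor-like model of acetonitrile; the margin that goes with the estimate is 0.8 kcal/mol, the farthest that the span runs from its median; the margin speaks of the shift alone and leaves open whether the continuum model is right; more than half of the median shift is margin here (0.8 kcal/mol of 1.0 kcal/mol): the direction carries to a further step, the size much less so. Carried out on this step, the rule gives 39.4 kcal/mol plus 1.0 kcal/mol, that is 40.4 kcal/mol; in the conductor-like model of acetonitrile the calculation finds 40.2 kcal/mol, a distance of 0.2 kcal/mol, inside the margin; with nothing added the gap would be 0.8 kcal/mol. This step's gas-phase barrier is better taken from ωB97M-V/def2-TZVP, which on the same geometries gives 32.3 kcal/mol.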